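On seeing `[H]/N=[C:1](C)\[C:5](O)=[C:7](\C)[OH:6]`, the forecaster thought of a four-centre fragmentation. The drawn structures show what has to happen. O6 sits on C7 as a hydroxyl group, C7 is doubly bonded to C5, and C5 is joined to the imine carbon C1. In the products `C[C:7]#[C:5]O` and `[H]/N=[C:1](/C)[OH:6]`, O6 is found on C1. C1-O6 forms, C7-O6 breaks, C5-C1 breaks, and what results is an alkyne fragment that keeps the hydroxyl group on C5 and a fragment in which C1 carries nitrogen, a methyl group and O6. The reacting atoms C1, C5, C7 and O6 close a ring of four atoms at the transition state.

The forecaster reasoned that a shift of oxygen across such a four-membered array would have poor orbital overlap. It reasoned that the departing fragment would have to build a triple bond bearing a hydroxyl group, which it judged to be costly. The forecaster argued that the conjugation between the imine and the double bond would be given up on the way. In the forecaster's view the hydroxyl group on C5 could offer no productive push into the cleaving bond, and the methyl groups should be spectators. The forecaster thought that the imine nitrogen might take up some electron density as O6 arrives, and that this would soften the cost only slightly. From all this the forecaster expected a very costly step. The forecaster inferred that the transition state should lie late on the path. C5-C1 was expected to be well stretched there, while C1-O6 was expected to be already fairly short.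

The geometry of the saddle point comes before any energy. The optimised structure is a true saddle point with a single imaginary frequency of 563i cm-1. For the new bond to oxygen it has C1-O6 at 1.58 Å at the transition state, against C1-O6 at 1.35 Å at the product end of the path. The blind forecast of 1.72 Å for C1-O6 at the transition state came out 0.14 Å too long, which counts as a hit. The carbon-carbon bond of the ring that breaks starts as C5-C1 at 1.48 Å at the reactant end of the path, and the saddle point has C5-C1 at 1.60 Å at the transition state. On this distance, the forecast of 2.05 Å for C5-C1 came out 0.45 Å too long. The third bond of the ring completes the geometry: the calculation finds C7-O6 at 1.36 Å at the reactant end of the path and C7-O6 at 2.00 Å at the transition state.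

How far each bond has come is a matter of bond orders; charges are IAO charges and bond orders are Wiberg bond orders in the IAO basis, at B3LYP-D3(BJ)/def2-SVP. At the saddle point the bond order of C5-C1 at the transition state, 0.75, is larger than that of C7-O6, 0.35. For the attachment of oxygen to the imine carbon, C1-O6 has made 61% of its change in bond order at the transition state. For its detachment from the enol carbon, C7-O6 has made 67% of its change in bond order, and for the carbon-carbon bond, C5-C1 has made 29% of its change in bond order. The motion along the imaginary mode is shared out in its own way: of the stretching of the three forming and breaking bonds in the imaginary mode, C7-O6 makes up 60%. As to the sequence, along the path C7-O6 changes before C5-C1, and along the path the bonds change in one stage. Over the whole ring, the three forming and breaking bonds have made 52% of their change in bond order on average at the transition state. With regard to the place of the saddle point on the path, the blind forecast that the transition state would be late does not hold: the transition state is central.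

There remains the height of the saddle point. By way of convention, energies are given in electronic energy at M06-2X/def2-TZVP//B3LYP-D3(BJ)/def2-SVP in the gas phase, unless something else is named, and a barrier is counted from the minimum at the reactant end of the path. The two ends of the path are separated by a reaction energy of 22.3 kcal/mol in electronic energy between the minima at the two ends of the path at M06-2X/def2-TZVP//B3LYP-D3(BJ)/def2-SVP in the gas phase. With three functionals on the same geometries, the barrier in electronic energy above the minimum at the reactant end of the path in the gas phase, always with the saddle point and the minima on both sides as optimised at B3LYP-D3(BJ)/def2-SVP, comes to 88.7 kcal/mol at B3LYP-D3(BJ)/def2-SVP, 90.1 kcal/mol at ωB97M-V/def2-TZVP and 93.8 kcal/mol at M06-2X/def2-TZVP. The blind forecast of 65.0 kcal/mol for the barrier in electronic energy above the minimum at the reactant end of the path at M06-2X/def2-TZVP//B3LYP-D3(BJ)/def2-SVP in the gas phase came out 28.8 kcal/mol too low.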